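`Brc1ccc([S@:4]([S:2][CH3:1])=[O:3])cc1>>[CH2:1]=[S:2].Brc1ccc([S:4][OH:3])cc1`

`c1ccc([S@:4]([S:2][CH3:1])=[O:3])nc1>>[CH2:1]=[S:2].c1ccc([S:4][OH:3])nc1`

As drawn, from left to right, either reaction is a syn elimination of a thiosulfinate over five centres, giving a thiocarbonyl compound and a sulfenic acid.

The single change between the 4-bromophenyl member and the 2-pyridyl member is the aromatic group on S4. In the 4-bromophenyl member this group is a six-membered carbon ring with a bromine atom opposite the ring carbon bound to S4; in the 2-pyridyl member it is a six-membered ring with a nitrogen atom directly beside the ring carbon bound to S4. The rest of each reactant is the same: S4 carries the oxygen O3, drawn with a double bond, and the sulfur S2, and S2 carries the methyl carbon C1, with H1 as one of its three hydrogens. In both reactions the H1-C1 bond breaks, the H1-O3 bond forms and the S2-S4 bond breaks, while C1-S2 rises to a double bond and S4-O3 drops to a single bond. The varied group stands directly on S4, one of the two atoms of the breaking S2-S4 bond, and its own bonds stay as drawn. The products are the thiocarbonyl compound, with C1 doubly bonded to S2 and two hydrogens left on C1, and a sulfenic acid, in which S4 holds the aromatic group and O3, and O3 holds the former H1.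

Both members' barriers are counted from the reactant at its lowest located minimum; every barrier below is an electronic energy in the gas phase; which barrier is the lower is said only for gaps over 1.0 kcal/mol; no structure is optimised anew for either level: the geometries are those of B3LYP-D3(BJ)/def2-SVP.

The barriers at B3LYP/def2-SVP are 17.3 kcal/mol for the 4-bromophenyl member and 16.1 kcal/mol for the 2-pyridyl member; the gap is 1.2 kcal/mol, and the lower barrier is the 2-pyridyl member's.

At B3LYP-D3(BJ)/def2-SVP the barrier is 18.3 kcal/mol for the 4-bromophenyl member and 16.6 kcal/mol for the 2-pyridyl member; between the two lies a gap of 1.7 kcal/mol, the 2-pyridyl member being the lower.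

Going from B3LYP/def2-SVP to B3LYP-D3(BJ)/def2-SVP, the barrier of the 4-bromophenyl member moves by +1.0 kcal/mol, that of the 2-pyridyl member by +0.5 kcal/mol: the gap (the 2-pyridyl member's barrier less the 4-bromophenyl member's) goes from -1.2 kcal/mol to -1.7 kcal/mol and so moves by 0.5 kcal/mol.

Taking the counted pairs of the class together, 64 pairs of 51 reactions, by size, the median move is 0.9 kcal/mol for a barrier and 0.6 kcal/mol for a gap, and eight gaps of ten move by 1.0 kcal/mol or less; among the 27 pairs with a called gap at B3LYP/def2-SVP the order is the same at B3LYP-D3(BJ)/def2-SVP for 23, the other way round for none and too close to call for 4; the count takes in this pair too.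

Turning to a further pair of the class, the gap at B3LYP/def2-SVP stands for the gap at B3LYP-D3(BJ)/def2-SVP, give or take 1.0 kcal/mol in eight cases of ten; against a gap's 0.6 kcal/mol, a barrier's own median move is 0.9 kcal/mol: more, but not twice as much; these numbers are on the change of level alone, not on how true either level is.

This pair's gap moves by 0.5 kcal/mol, within the allowance of 1.0 kcal/mol; and the order stands: the lower barrier is the 2-pyridyl member's at B3LYP/def2-SVP and at B3LYP-D3(BJ)/def2-SVP.

How often such an estimate holds was counted on some computed cases of the class; for further cases it may hold less often.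

Oxidised sulfur needs a larger basis than def2-SVP. Outside that comparison, on the same geometries, the more reliable ωB97M-V/def2-TZVP gives barriers of 29.9 kcal/mol for the 4-bromophenyl member and 28.0 kcal/mol for the 2-pyridyl member.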